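`Fc1cccc([C:4]#[N+:7][O-:9])c1.C[C:6]#[C:3]Br>>C[c:6]1[c:4](-c2cccc(F)c2)[n:7][o:9][c:3]1Br`

`Fc1cccc([C:4]#[N+:7][O-:9])c1.C[C:6]#[C:3]CO>>C[c:6]1[c:4](-c2cccc(F)c2)[n:7][o:9][c:3]1CO`

The two reactions drawn here belong to one class: read from left to right, each is a 1,3-dipolar cycloaddition of a nitrile oxide to an alkyne.

Same in both: the nitrile oxide and the methyl end of the alkyne. The nitrile oxide is a chain of three atoms, C4, N7 and O9, with a triple bond between C4 and N7, a formal plus on N7 and a formal minus on O9. C4 carries a phenyl ring with a fluorine meta to it. The alkyne has its triple bond between C6 and C3, and C6 carries a methyl group.

Two bonds form, in the bromo member and the hydroxymethyl member alike: C4-C6 and O9-C3. No atom leaves. As drawn, C4-N7 goes from triple to double, and C6-C3 does the same.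

The one change sits on C3: a bromine atom in the bromo member, a methylene carbon carrying a hydroxyl group in the hydroxymethyl member. Either way the group stands directly on an atom that takes a new bond, and C6, the atom next to it, takes the other new bond.

Products: each is a neutral five-membered ring running O9, N7, C4, C6, C3 and back to O9. C4 keeps the fluorophenyl ring and C6 the methyl group. C3 keeps the bromine atom in the bromo member's product and the hydroxymethyl group in the hydroxymethyl member's product.

The zero of both barriers is the separated molecules; one set of geometries, from the gas phase, serves both media; the kind of energy and the level stay the same throughout: electronic energy, at B3LYP-D3(BJ)/def2-SVP; no lower barrier is named where the two lie within 1.0 kcal/mol.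

In the gas phase one finds a barrier of 14.5 kcal/mol for the bromo member and of 9.0 kcal/mol for the hydroxymethyl member: the hydroxymethyl member has the lower barrier, by 5.5 kcal/mol.

The bromo member's barrier stands at 15.4 kcal/mol and the hydroxymethyl member's at 11.7 kcal/mol in a conductor-like polarizable continuum model of acetonitrile; between the two lies a gap of 3.7 kcal/mol, the hydroxymethyl member being the lower.

From the gas phase to the conductor-like model of acetonitrile the bromo member's barrier moves by +0.9 kcal/mol and the hydroxymethyl member's by +2.7 kcal/mol: the gap (the hydroxymethyl member's barrier less the bromo member's) goes from -5.5 kcal/mol to -3.7 kcal/mol and so moves by 1.8 kcal/mol.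

For the 342 pairs counted in this class, which 234 reactions make up, the same change of medium moves a barrier by 2.0 kcal/mol in the median and a pair's gap by 0.3 kcal/mol, sizes without sign; eight of ten gaps move by 0.9 kcal/mol or less; the order that is called in the gas phase, in 180 pairs, stands in the conductor-like model of acetonitrile in 152, is turned round in none and is too close to call in 28; this pair is one of those counted.

Should a further pair of this class come up, the gap in the conductor-like model of acetonitrile is usually found within 0.9 kcal/mol of the gap in the gas phase; the barriers themselves move at least twice as far: 2.0 kcal/mol in the median against 0.3 kcal/mol; these numbers leave aside how near the continuum model comes to the truth.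

The gap of this pair moves by 1.8 kcal/mol, which lies beyond the 0.9 kcal/mol that covers eight cases of ten; the hydroxymethyl member has the lower barrier in the gas phase and in the conductor-like model of acetonitrile alike: the order holds.

How often such an estimate holds was counted on some computed cases of the class; for further cases it may hold less often.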